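I start with what sits on the reacting atoms. The diene is `Cl[C:6]([CH:2]=[CH2:7])=[CH2:8]`. C6 carries a chlorine. C2 carries only hydrogen. C7 and C8 are the two methylene ends. The other molecule is `O=C1C=C(Cl)C(=O)[CH:9]=[CH:4]1`, a ring of six atoms with two carbonyl groups. C9 and C4 are joined by a double bond, and each of them stands next to a carbonyl carbon. The ring's own chlorine sits on the other double bond, away from C9 and C4.

Now the bonds. C7-C9 forms. C8-C4 forms. C7-C2 drops to a single bond, and C6-C8 drops to a single bond. C2-C6 rises to a double bond. C9-C4 drops to a single bond. The result is `O=C1C=C(Cl)C(=O)[C@@H:9]2[CH2:7][CH:2]=[C:6](Cl)[CH2:8][C@H:4]12`, two fused rings with C9 and C4 shared between them. At the saddle point the reacting atoms form a ring of six atoms, and its shape is endo.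

I need a convention before any energy. Here the level is B3LYP-D3(BJ)/def2-SVP in the gas phase and the energies are given in electronic energy, unless something else is named; a barrier is counted from the separated molecules. The saddle point and the minima on both sides were optimised at that level. Every other level is a single point on those structures.

What do I want to know? How high is the barrier at the geometry's own level? What does each of the other levels make of it? And what of the reaction energy?

I take the barriers one level at a time. At the geometry's own level I find a barrier in electronic energy above the separated molecules at B3LYP-D3(BJ)/def2-SVP in the gas phase that comes to 6.0 kcal/mol. Next in the computed set stands a barrier in electronic energy above the separated molecules at B3LYP/6-31G(d)//B3LYP-D3(BJ)/def2-SVP in the gas phase that comes to 19.6 kcal/mol. Then there is a barrier in electronic energy above the separated molecules at B3LYP-D3(BJ)/6-31G(d)//B3LYP-D3(BJ)/def2-SVP in the gas phase that comes to 5.9 kcal/mol. The remaining single point yields a barrier in electronic energy above the separated molecules at ωB97X-D/def2-TZVP//B3LYP-D3(BJ)/def2-SVP in the gas phase that comes to 14.7 kcal/mol.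

Now the reaction energies, same order. The optimised structures give a -44.5 kcal/mol reaction energy in electronic energy between the separate, relaxed molecules of the two sides at B3LYP-D3(BJ)/def2-SVP in the gas phase. The calculation then returns a -34.7 kcal/mol reaction energy in electronic energy between the separate, relaxed molecules of the two sides at B3LYP/6-31G(d)//B3LYP-D3(BJ)/def2-SVP in the gas phase. After it I have a -43.9 kcal/mol reaction energy in electronic energy between the separate, relaxed molecules of the two sides at B3LYP-D3(BJ)/6-31G(d)//B3LYP-D3(BJ)/def2-SVP in the gas phase. The set closes with a -45.3 kcal/mol reaction energy in electronic energy between the separate, relaxed molecules of the two sides at ωB97X-D/def2-TZVP//B3LYP-D3(BJ)/def2-SVP in the gas phase.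

Now the shifts of the barrier against the geometry's own level. In electronic energy in the gas phase, the change from B3LYP-D3(BJ)/def2-SVP to B3LYP/6-31G(d)//B3LYP-D3(BJ)/def2-SVP raises the barrier, counted from the separated molecules, by 13.6 kcal/mol. In electronic energy in the gas phase, the change from B3LYP-D3(BJ)/def2-SVP to B3LYP-D3(BJ)/6-31G(d)//B3LYP-D3(BJ)/def2-SVP moves the barrier, counted from the separated molecules, by 0.1 kcal/mol, which counts as about the same. In electronic energy in the gas phase, the change from B3LYP-D3(BJ)/def2-SVP to ωB97X-D/def2-TZVP//B3LYP-D3(BJ)/def2-SVP raises the barrier, counted from the separated molecules, by 8.7 kcal/mol.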